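`C[C:1](N)=[CH2:2].[H]/N=N\[CH:7]=N\[H]`

Bonds to make: C1-H7 forms and C2-C7 forms. Bond to give up: C7-H7 breaks. That is my list. Now I place it on the structures.

One partner is `C[C:1](N)=[CH2:2]`. C1 carries a methyl group and an amino group. C2 is the methylene end. The other partner is `[H]/N=N\[CH:7]=N\[H]`. C7 holds H7, and C7 is tied to two nitrogen atoms.

I follow the atoms. H7 leaves C7 and lands on C1. C2 takes the place at C7 that H7 has left. C1-C2 drops to a single bond. The product is `[H]/N=N\[C:7](=N/[H])[CH2:2][CH:1](C)N`. I check it. C7 now holds C2, and C1 holds the former H7 beside its methyl and amino groups. Good.

What does the saddle point look like? I count the reacting atoms: C1, C2, C7, H7. At the saddle point they form a ring of four atoms.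

Now I need an energy, so I fix my convention: the level is B3LYP-D3(BJ)/def2-SVP in the gas phase and the energies are given in electronic energy, unless something else is named; a barrier is counted from the separated molecules.

How high is the climb to that four-membered ring? The calculation gives a 33.5 kcal/mol barrier in electronic energy above the separated molecules at B3LYP-D3(BJ)/def2-SVP in the gas phase. The geometries come from this optimisation. Every other level is a single point on them.

How does the number move when the level changes? I begin by taking away the dispersion term. Then the calculation gives a 39.3 kcal/mol barrier in electronic energy above the separated molecules at B3LYP/def2-SVP//B3LYP-D3(BJ)/def2-SVP in the gas phase. As for the term itself, at B3LYP-D3(BJ)/def2-SVP, in electronic energy, the D3(BJ) dispersion term lowers the barrier, counted from the separated molecules, by 5.8 kcal/mol.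

Next level. The calculation gives a 39.0 kcal/mol barrier in electronic energy above the separated molecules at M06-2X/def2-TZVP//B3LYP-D3(BJ)/def2-SVP in the gas phase. Set against my starting level, going from B3LYP-D3(BJ)/def2-SVP to M06-2X/def2-TZVP//B3LYP-D3(BJ)/def2-SVP, in electronic energy in the gas phase, raises the barrier, counted from the separated molecules, by 5.5 kcal/mol.

One level remains. The calculation gives a 39.1 kcal/mol barrier in electronic energy above the separated molecules at ωB97M-V/def2-TZVP//B3LYP-D3(BJ)/def2-SVP in the gas phase. Set against my starting level again, going from B3LYP-D3(BJ)/def2-SVP to ωB97M-V/def2-TZVP//B3LYP-D3(BJ)/def2-SVP, in electronic energy in the gas phase, raises the barrier, counted from the separated molecules, by 5.5 kcal/mol.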